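Look at the two molecules before you think about any energy. In `COC(=O)[C:9](C#N)=[N+:8]=[N-:5]` the diazo carbon C9 carries an ester group and a cyano group, and next to it stand the two nitrogens N8 and N5. In `N#C[C:3]#[CH:4]` the alkyne carbon C3 bears a cyano group, while C4 bears only a hydrogen. Which bonds must appear? C9-C4 forms and N5-C3 forms, and the result is the ring of `COC(=O)[C@@:9]1(C#N)[N:8]=[N:5][C:3](C#N)=[CH:4]1`, with the reacting atoms making a ring of five atoms at the transition state.

What would you guess from the drawing alone? The forecaster reasoned that the two groups on the diazo carbon pull electron density out of the dipole and make it a poor donor. It reasoned that the alkyne is short of electrons as well, so that the orbital match would be mediocre. The barrier should then lie above that of a plain diazoalkane adding to an activated alkyne. For the reaction energy, the forecaster expected a strongly downhill step, since pi bonds would be traded for two sigma bonds. It thought that the non-aromatic ring and the stabilised diazo reactant would trim the release somewhat.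

Now you need a convention: barriers are counted from the separated molecules; unless something else is named they are given in electronic energy, in the gas phase, at ωB97M-V/def2-TZVP//B3LYP-D3(BJ)/def2-SVP. On that convention the saddle point has a barrier in electronic energy above the separated molecules at ωB97M-V/def2-TZVP//B3LYP-D3(BJ)/def2-SVP in the gas phase that comes to 20.8 kcal/mol. On the height of the climb, the blind forecast of 22.0 kcal/mol for the barrier in electronic energy above the separated molecules at ωB97M-V/def2-TZVP//B3LYP-D3(BJ)/def2-SVP in the gas phase was 1.2 kcal/mol too high, which counts as a hit. The blind forecast of -42.0 kcal/mol for the reaction energy in electronic energy between the separate, relaxed molecules of the two sides at ωB97M-V/def2-TZVP//B3LYP-D3(BJ)/def2-SVP in the gas phase was 4.0 kcal/mol too low.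

Is that the only number you may call the barrier? Walk through the kinds of energy with me. With the vibrations at rest included, going from electronic energy to electronic energy with zero-point energy at B3LYP-D3(BJ)/def2-SVP in the gas phase moves the barrier, counted from the separated molecules, by 0.4 kcal/mol, which counts as about the same. Next on the walk, going from electronic energy to enthalpy at B3LYP-D3(BJ)/def2-SVP in the gas phase moves the barrier, counted from the separated molecules, by 0.1 kcal/mol, which counts as about the same. Then comes the free energy, where going from electronic energy to free energy (harmonic, 1 atm) at B3LYP-D3(BJ)/def2-SVP in the gas phase raises the barrier, counted from the separated molecules, by 11.2 kcal/mol. A standard state is the agreed concentration or pressure at which every species is taken, and for dissolved species the custom is one mole per litre. With that custom you obtain a barrier in free energy (harmonic, 1 M) above the separated molecules at ωB97M-V/def2-TZVP//B3LYP-D3(BJ)/def2-SVP in the gas phase that comes to 30.1 kcal/mol. Treat the low modes after Grimme and you read a barrier in free energy (low modes after Grimme, 1 M) above the separated molecules at ωB97M-V/def2-TZVP//B3LYP-D3(BJ)/def2-SVP in the gas phase that comes to 30.8 kcal/mol.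

And from where do you count? The two partners form a complex on their way to the saddle point, and it gives a barrier in electronic energy above the complex of the two partners at ωB97M-V/def2-TZVP//B3LYP-D3(BJ)/def2-SVP in the gas phase that comes to 24.5 kcal/mol.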